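The forecaster could see the drawn structures and the list of bonds that change, and it could see no number of the calculation. The reaction before it was `[nH:9]1[c:4](=[O:10])cccc1.CC(C)(C)O[C@@:1](Oc1ccccc1)([N@H+:6](CC[C@@]1(c2ccccn2)CCOC2(CCCC2)C1)Cc1cnccn1)[O-:7]>>c1cc(ncc1)[C@@]1(CC[N:6](Cc2nccnc2)[C@:1](OC(C)(C)C)([OH:7])Oc2ccccc2)CC2(CCCC2)OCC1.[OH:10][c:4]1cccc[n:9]1`.

Read off the drawing, the substrate has C1 bonded to a tert-butoxy oxygen, a phenoxy oxygen, O7 and N6. O7 carries a formal negative charge, and N6 carries a formal positive charge and H6. The pyridone holds H9 on its ring nitrogen N9 and O10 on C4. Two bonds form, O7-H9 and H6-O10, and two break, N6-H6 and N9-H9. In the products the former H9 sits on O7 and the former H6 on O10, and the formal charges are gone.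

What happens here is a proton relay via 2-pyridone that turns a zwitterionic tetrahedral adduct into the neutral one.

What would the barrier be? The forecaster reasoned that the charged adduct was a very high-energy species in the gas phase. It expected the collapse of the two charges to be strongly downhill, even after paying for what it mistook for the less favourable form of the pyridone; for the free molecule in the gas phase, the hydroxy form is in fact slightly the more stable. The forecaster concluded that the transition state should be early on a steep descent. It expected the barrier to pay mainly for reorganising the ring that the two partners make between them.

How far should the two departing protons be from their old partners? The forecaster reasoned that O7 was the strongest driving partner. It expected N9-H9 to be well extended at the transition state, with H9 nearly shared. It expected N6-H6 to be only modestly stretched, because O10 should turn strongly basic only once N9 had lost its proton.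

Now the calculation. Behind both geometries and energies stands OrbMol v2 (a neural network potential). Barriers start from the starting minimum, as gas-phase free energy (298 K and 1 atm, low modes after Grimme); at the start of the path the molecules lie together as a single complex.

How high is the climb? The calculation arrives at a barrier of 6.3 kcal/mol. The blind forecast of 3.0 kcal/mol for the barrier lies 3.3 kcal/mol under the calculated value. The step comes with a reaction energy that comes to 2.2 kcal/mol between the minima at either end, with the products together as one complex. At this level and between these minima, the guess of a strongly downhill step did not hold. The start is one located arrangement of the partners, in one conformer, which need not be the lowest.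

What of the bonds at the transition state? Bond orders are Wiberg's, by GFN2-xTB. For the two forming bonds, the saddle point shows O7-H9 with a bond order of 0.64 at the saddle and H6-O10 with a bond order of 0.26. Among the heavy atoms, it shows C1-O7 with a bond order of 1.09 and O10-C4 with a bond order of 1.35. H6-O10 in the transition structure, 1.41 Å, is longer than O7-H9, 1.07 Å. In the product the computed structure shows O7-H9 of length 1.00 Å at the product end of the path and H6-O10 at 1.00 Å in the path's last minimum.

Does N6 keep its hold on H6? At the saddle point the calculation shows N6-H6 with a bond order of 0.63 in the transition structure. The reactant has N6-H6 measuring 1.04 Å in the path's first minimum, and the transition state has N6-H6 measuring 1.14 Å at the saddle. The forecast of 1.12 Å for N6-H6 is 0.02 Å shorter than the calculated value.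

And how does N9 stand toward H9? The saddle point also carries N9-H9 with a bond order of 0.21. As for the length, the reactant has an N9-H9 length of 1.04 Å in the path's first minimum, and the computed saddle point shows N9-H9 at 1.51 Å in the transition state. The forecast of 1.25 Å for N9-H9 is 0.26 Å shorter than the calculated value. The potential was fitted to ωB97M-V with def2-TZVPD. One shift fitted to DFT on related steps lowered the energy of the saddle point by three tenths of a kcal/mol.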